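Bonds to be made and broken, by atom label, read off this reaction: `C/[N+:3]([CH2-:2])=[CH:6]\C#N.CS[C:5]#[C:8]C>>CS[C:5]1=[C:8](C)[C@@H:6](C#N)[N:3](C)[CH2:2]1`. The step drawn here, read from left to right, is a 1,3-dipolar cycloaddition of an azomethine ylide to an alkyne.

Two bonds form, C6-C8 and C2-C5, and no link between two atoms is cut outright. C8-C5 is a triple bond in the alkyne and a double bond in the product. Now the partners, one at a time. The ylide is an open chain of C2, N3 and C6, with N3 at its centre. N3 carries the formal positive charge and a methyl group, and it has a single bond to C2 and a double bond to C6. C2 is a methylene end with two hydrogens and the formal negative charge. C6, the other end of the chain, bears one hydrogen and a cyano group. The alkyne is an internal one, with no hydrogen on either reacting carbon. C5 bears a methylthio group, joined through sulfur, and C8 bears a methyl group. The pairing as drawn is C2 with C5 and C6 with C8, so the methylene end meets the sulfur-bearing carbon and the cyano-bearing carbon meets the methyl-bearing carbon.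

New in the product is a five-membered ring of C2, N3, C6, C8 and C5, holding one nitrogen and one carbon-carbon double bond. No atom of it carries a formal charge: N3 now has three single bonds, to its methyl group, C2 and C6. C6 bears its hydrogen and cyano group and is a stereocentre as drawn, and C2 is a ring methylene.

Electronic energies in the gas phase, barriers from the complex of the two partners; both levels on geometries from B3LYP-D3(BJ)/def2-SVP. From the separated molecules this step's barrier at M06-2X/def2-TZVP reads 1.3 kcal/mol; they first bind to a complex 7.4 kcal/mol below them, and from that complex the barriers here are counted. The barrier of this step: 8.7 kcal/mol at M06-2X/def2-TZVP; 7.7 kcal/mol at ωB97M-V/def2-TZVP; the move, -1.0 kcal/mol. Its class, 137 steps computed alike, has a median of -0.5 kcal/mol for that change, with eight of ten from -0.9 kcal/mol to -0.2 kcal/mol: this step lies under the lower end of that span. The barrier at M06-2X/def2-TZVP with the class's median added came within 0.4 kcal/mol of the barrier at ωB97M-V/def2-TZVP in eight of ten or more of these steps: allow for as much on a next step of the class. On this step itself 8.7 kcal/mol with the median added gives 8.2 kcal/mol, 0.5 kcal/mol from the 7.7 kcal/mol at ωB97M-V/def2-TZVP: outside that allowance; with nothing added the two barriers lie 1.0 kcal/mol apart; this step is itself among the 137 steps counted.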